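Four bonds have to change in `CCC[NH2+:1][BH3-:4].C[C@H](F)[CH:3]=[O:9]>>CCC[NH:1][BH2:4].C[C@H](F)[CH2:3][OH:9]`: H1-O9 and H4-C3 form, H1-N1 and B4-H4 break. As drawn, from left to right, this step is a transfer of two hydrogens from an amine borane to a carbonyl group.

Let us take the left side of the board slowly, one partner at a time. One partner is `CCC[NH2+:1][BH3-:4]`. N1 carries the propyl chain, B4 and two hydrogens, H1 among them, and it bears a formal positive charge. B4 carries three hydrogens, H4 among them, and it bears a formal negative charge. The other partner is `C[C@H](F)[CH:3]=[O:9]`. C3 is the aldehyde carbon: it is doubly bonded to O9, holds one hydrogen, and its remaining neighbour is a carbon with a fluorine and a methyl group. That carbon stands outside the four bonds we named.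

Now the right side of the board. In `CCC[NH:1][BH2:4]`, N1 holds the propyl chain, B4 and one hydrogen, B4 holds two hydrogens, and neither atom bears a formal charge. In `C[C@H](F)[CH2:3][OH:9]`, the former H4 sits on C3 and the former H1 on O9, so C3-O9 drops to a single bond. H4 travels from B4 to C3, and H1 travels from N1 to O9.

Those are the structures; now we put questions to the calculation, and we fix our terms for that. The setting, unless another is named: electronic energy, B3LYP-D3(BJ)/def2-SVP, the gas phase, with a barrier measured from the complex of the two partners. Bond orders are Wiberg bond orders in the IAO basis.

We start with the top of the climb. Where on the path does the transition state lie? In the calculation, the transition state is reached at 39% of the stretch of the path in which the bonds change. How high is that pass? The calculation gives a 7.5 kcal/mol barrier in electronic energy above the complex of the two partners at B3LYP-D3(BJ)/def2-SVP in the gas phase. Beside it stands an 11.6 kcal/mol barrier in electronic energy above the complex of the two partners at ωB97M-V/def2-TZVP//B3LYP-D3(BJ)/def2-SVP in the gas phase. How far have the four bonds come there? Early or late is judged here by the bond orders: on average the four forming and breaking bonds have come 34% of their way at the transition state (early under 40%, late over 60%), which makes it early; the place on the way, in per cent of the stretch, is a second measure. The path has a single stage.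

Next we watch H1 with its bonds to N1 and O9, and H4 with its bonds to B4 and C3. 49% into the stretch of the path in which the bonds change, the electronic energy at B3LYP-D3(BJ)/def2-SVP in the gas phase stands at 2.1 kcal/mol above the complex of the two partners; H1-O9 is 1.11 Å long (bond order 0.56), H4-C3 is 1.20 Å long (0.67), H1-N1 is 1.39 Å long (0.32), B4-H4 is 1.51 Å long (0.27). We stay with the same four bonds, H1-O9, H4-C3, H1-N1 and B4-H4. 99% into that stretch the energy stands at -14.3 kcal/mol; H1-O9 is 0.97 Å long (bond order 0.80), H4-C3 is 1.11 Å long (0.91), H1-N1 is 1.94 Å long (0.07), B4-H4 is 2.13 Å long (0.04).

The path goes on beyond the point at 99% of that stretch: the energy there is still 4.8 kcal/mol above the minimum at the product end of the path. The step comes out with a -19.1 kcal/mol reaction energy in electronic energy between the minima at the two ends of the path at B3LYP-D3(BJ)/def2-SVP in the gas phase.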